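`O=C1CC[N+:6](=[CH2:9])[N-:7]1.CS[C:1]#[CH:3]`

We have two bonds to make here, C9-C3 and N7-C1, and the whole step stands on the board as `O=C1CC[N+:6](=[CH2:9])[N-:7]1.CS[C:1]#[CH:3]>>CS[C:1]1=[CH:3][CH2:9][N:6]2CCC(=O)[N:7]21`. Nothing on the drawing breaks outright. C9-N6, the double bond from the ring nitrogen N6 to the methylene end C9, drops to a single bond. C3-C1 is drawn triple on the left and double on the right. In the first molecule, N6 carries the formal plus charge and N7 the formal minus charge, both in a five-membered ring that also holds a carbonyl group next to N7. In the second molecule, C3 carries the hydrogen of the alkyne and C1 carries the sulfur with its methyl group. Once C9 is bonded to C3 and N7 to C1, a new five-membered ring closes through C1, C3, C9, N6 and N7. The two rings of the product share the bond between the two nitrogens. The step drawn here, read from left to right, is a 1,3-dipolar cycloaddition of an azomethine imine to an alkyne.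

We have one set of structures to work with. The saddle point and the minima on both sides were optimised at B3LYP-D3(BJ)/def2-SVP in the gas phase. How high is this saddle point at the level of its own geometry? What happens to the number when we start from the complex of the two partners? And what do other levels give for the very same structures, with every atom left where it stands? Unless something else is named, an energy here is an electronic energy at B3LYP-D3(BJ)/def2-SVP in the gas phase and a barrier is counted from the separated molecules.

We start with the separated molecules. The calculation finds a barrier of 0.4 kcal/mol above the separated molecules, in electronic energy at B3LYP-D3(BJ)/def2-SVP in the gas phase for this saddle point. Now we let the two partners meet and take their complex as the starting point. The same saddle point then has a barrier of 11.8 kcal/mol above the complex of the two partners, in electronic energy at B3LYP-D3(BJ)/def2-SVP in the gas phase. Counted from the complex of the two partners the barrier in electronic energy at B3LYP-D3(BJ)/def2-SVP in the gas phase is 11.4 kcal/mol higher than counted from the separated molecules. One caution: in a basis of this size each partner borrows the other's basis functions once the two are close, which lowers the complex and the transition state by a few kcal/mol against the separated molecules (basis-set superposition).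

Now we leave every atom where it stands and write the next results up in turn. The first single point gives a barrier of 7.6 kcal/mol above the separated molecules, in electronic energy at B3LYP/6-31G(d)//B3LYP-D3(BJ)/def2-SVP in the gas phase. The second one gives a barrier of 7.2 kcal/mol above the separated molecules, in electronic energy at ωB97M-V/def2-TZVP//B3LYP-D3(BJ)/def2-SVP in the gas phase.

What about the two ends of the step? The board now gets a reaction energy that comes to -61.7 kcal/mol between the separate, relaxed molecules of the two sides, in electronic energy at B3LYP-D3(BJ)/def2-SVP in the gas phase. Beside it we write a reaction energy that comes to -53.7 kcal/mol between the separate, relaxed molecules of the two sides, in electronic energy at B3LYP/6-31G(d)//B3LYP-D3(BJ)/def2-SVP in the gas phase. Then comes a reaction energy that comes to -58.8 kcal/mol between the separate, relaxed molecules of the two sides, in electronic energy at ωB97M-V/def2-TZVP//B3LYP-D3(BJ)/def2-SVP in the gas phase.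

Back to the saddle point. How large is each shift in the barrier against the level of the geometry, and which way does it go? We keep the same order of levels. Set against B3LYP-D3(BJ)/def2-SVP, B3LYP/6-31G(d)//B3LYP-D3(BJ)/def2-SVP raises the barrier, counted from the separated molecules, by 7.2 kcal/mol; both barriers are in electronic energy in the gas phase. For the last level on the board, set against B3LYP-D3(BJ)/def2-SVP, ωB97M-V/def2-TZVP//B3LYP-D3(BJ)/def2-SVP raises the barrier, counted from the separated molecules, by 6.8 kcal/mol; both barriers are in electronic energy in the gas phase.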